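Here is the step, labelled as drawn: `FC(F)(c1c(N(C[CH:9]=[CH2:2])C(C)=O)[c:3]cc(-c2nc(c3c(c2)[nH]cn3)C#N)c1)F>>CC(=O)N1C[CH:9][CH2:2][c:3]2c1c(C(F)(F)F)cc(-c1nc(c3c(c1)[nH]cn3)C#N)c2`. What sits on the reacting atoms? C3 is a ring carbon with the unpaired electron, and its neighbour carries the nitrogen. That nitrogen bears an acetyl group and an allyl group, whose alkene joins C9 to C2, the methylene end. The trifluoromethyl group stands on the other side of the nitrogen-bearing carbon, and the ring also carries a heteroaryl group with a cyano group.

Which bonds change? C2-C3 forms, and C2-C9 falls to a single bond. In the product C9 carries the unpaired electron. Read left to right, the step is a six-membered ring closure by an aryl radical onto an allyl group.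

What would you expect from the structures alone? The forecaster reasoned that the aryl radical would be very reactive, with its unpaired electron in an orbital of high s character. It reasoned that trading a weak pi bond for a strong sigma bond would release much energy, and that the transition state should therefore be early, with a long forming bond. The forecaster thought the tether would add a penalty, since the chain would have to fold to bring C2 up to the radical orbital. It thought the electron-poor arene would help a little.

Now take the alkene: the reactant has a C2-C9 length of 1.32 Å at the path's start. And the transition state? The computation returns C2-C3 of length 2.31 Å at the saddle and a C2-C9 distance of 1.35 Å at the saddle. The guess of 2.30 Å for C2-C3 was 0.01 Å too short.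

What is the barrier? The zero is the path's first minimum, with gas-phase electronic energy. The neural network potential OrbMol v2 supplied both energies and geometries. The step faces a barrier of 4.8 kcal/mol. The blind guess of 7.0 kcal/mol for the barrier was 2.2 kcal/mol too high. The path started from one starting conformer.

Where does the step end? The product shows a C2-C3 separation of 1.51 Å at the path's end and a C2-C9 distance of 1.50 Å at the path's product end. The energy of the step comes out as a -37.7 kcal/mol reaction energy, from start to end of the path. The potential aims to copy ωB97M-V/def2-TZVPD.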